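`CC(C)(C)[C:1]1=[CH:5][CH:6]=[CH:2]C1.N#C[C:4]#[C:8]C#N`

What does exchanging the tert-butyl group on C1 for a trimethylsiloxy group do to the barrier and the transition state of the cycloaddition `CC(C)(C)[C:1]1=[CH:5][CH:6]=[CH:2]C1.N#C[C:4]#[C:8]C#N>>CC(C)(C)[C@:1]12C[C@H:2]([CH:6]=[CH:5]1)[C:8](C#N)=[C:4]2C#N`?

In `CC(C)(C)[C:1]1=[CH:5][CH:6]=[CH:2]C1` the tert-butyl group stands directly on C1, one end of the diene; in `C[Si](C)(C)O[C:1]1=[CH:5][CH:6]=[CH:2]C1` the oxygen of the trimethylsiloxy group stands on that same carbon. The other diene end, C2, carries only hydrogen. Both dienes meet the same alkyne, `N#C[C:4]#[C:8]C#N`, whose carbons C4 and C8 each carry a cyano group. Two bonds form, C1-C4 and C2-C8. C1 carries the varied group into the product as a bridgehead carbon. At the transition state the reacting atoms form a ring of six atoms.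

From the structures one would expect the diene to act as the electron donor and the alkyne as the acceptor, with a barrier that should fall as the diene becomes richer in electrons. The forecaster reasoned that the tert-butyl group would give weak help and would hinder the approach to C1. The forecaster expected the oxygen lone pair of the trimethylsiloxy group to raise the highest occupied orbital of the diene substantially. It judged that the silicon would stand one atom removed from C1 and would swing away. It concluded that the trimethylsiloxy member would have the lower barrier, and it guessed a size for the gap.

Energies are given in electronic energy at ωB97M-V/def2-TZVP//B3LYP-D3(BJ)/def2-SVP in the gas phase and a barrier is counted from the separated molecules, unless something else is named. The blind forecast that the trimethylsiloxy member would have the lower barrier holds: the barrier in electronic energy above the separated molecules at ωB97M-V/def2-TZVP//B3LYP-D3(BJ)/def2-SVP in the gas phase for the tert-butyl member, 9.4 kcal/mol, is higher than that for the trimethylsiloxy member, 5.9 kcal/mol. For the size of the gap, the blind forecast of 4.0 kcal/mol for the gap by which the trimethylsiloxy member would lie below the other, both barriers taken in electronic energy above the separated molecules at ωB97M-V/def2-TZVP//B3LYP-D3(BJ)/def2-SVP in the gas phase, came out 0.5 kcal/mol too large, which counts as a hit. From one member to the other, the barrier in electronic energy above the separated molecules at ωB97M-V/def2-TZVP//B3LYP-D3(BJ)/def2-SVP in the gas phase of the tert-butyl member lies 3.5 kcal/mol above that of the trimethylsiloxy member. The optimised geometries carry energies of their own, and the barrier in electronic energy above the separated molecules at B3LYP-D3(BJ)/def2-SVP in the gas phase for the tert-butyl member, 5.0 kcal/mol, is higher than that for the trimethylsiloxy member, -1.4 kcal/mol.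

The transition states come next. Charges are IAO charges and bond orders are Wiberg bond orders in the IAO basis, at B3LYP-D3(BJ)/def2-SVP. The varied group stands on C1. The bond to ask about next is C1-C4. C1-C4 at the transition state of the tert-butyl member, 2.53 Å, is shorter than that bond at the transition state of the trimethylsiloxy member, 2.71 Å. At the unsubstituted end of the diene lies C2-C8, the other new bond. C2-C8 at the transition state of the tert-butyl member, 2.12 Å, is longer than that bond at the transition state of the trimethylsiloxy member, 2.02 Å. Within each member the two new bonds can be set against each other. At the transition state of the trimethylsiloxy member, C2-C8 is further along than C1-C4, and at the transition state of the tert-butyl member, C1-C4 is less advanced than C2-C8. The transition state is early in both members.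

Turning to the atoms themselves, the charge on C1 at the transition state of the trimethylsiloxy member, 0.28 e, is more positive than that at the transition state of the tert-butyl member, 0.07 e. At the other diene end, the charge on C2 at the transition state of the tert-butyl member, -0.10 e, is more positive than that at the transition state of the trimethylsiloxy member, -0.13 e. On the alkyne carbons, the two members are about the same in the charge on C4 and the charge on C8, all at the transition state.

The step ends in the bicyclic product `CC(C)(C)[C@@]12C=C[C@@H](C1)C(C#N)=C2C#N`, or `C[Si](C)(C)O[C@@]12C=C[C@@H](C1)C(C#N)=C2C#N` for the trimethylsiloxy member. The reaction energy in electronic energy between the separate, relaxed molecules of the two sides at ωB97M-V/def2-TZVP//B3LYP-D3(BJ)/def2-SVP in the gas phase for the trimethylsiloxy member, -44.3 kcal/mol, is higher than that for the tert-butyl member, -45.4 kcal/mol.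

Does the C2-C8 distance at the transition state go along with the barrier?

In this pair the lower barrier in electronic energy above the separated molecules at ωB97M-V/def2-TZVP//B3LYP-D3(BJ)/def2-SVP in the gas phase goes with the shorter C2-C8 distance at the transition state.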